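The 3-fluorophenyl member: `C[N:3]1[C:7](=[O:8])[C:1](=O)[C:9](Cl)=[C:4]1c1cccc(F)c1>>C/[N:3]=[C:4](\c1cccc(F)c1)[C:9](Cl)=[C:1]=O.[C-:7]#[O+:8]`. The pentafluorophenyl member: `C[N:3]1[C:7](=[O:8])[C:1](=O)[C:9](Cl)=[C:4]1c1c(F)c(F)c(F)c(F)c1F>>C/[N:3]=[C:4](\c1c(F)c(F)c(F)c(F)c1F)[C:9](Cl)=[C:1]=O.[C-:7]#[O+:8]`.

Each of the two reactions drawn here, read from left to right, is a loss of carbon monoxide from a pyrrole-2,3-dione to an imidoylketene.

What stays the same in both members is the skeleton. Each reactant is a five-membered ring of one nitrogen and four carbons. N3 carries a methyl group and is bonded to C7 and C4. C7 is a carbonyl carbon with O8 on it, its neighbour C1 is another carbonyl carbon, C9 carries a chlorine, and a double bond joins C9 to C4.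

The bond changes are shared as well. Two bonds break, N3-C7 and C7-C1, and that takes C7 and O8 out of the ring as carbon monoxide, with a triple bond between C7 and O8. No bond forms between atoms that were unbonded. In the open chain that remains, N3-C4 rises to a double bond, C9-C4 drops to a single bond and C1-C9 rises to a double bond. C1 keeps its oxygen and becomes the ketene carbon.

The one thing that differs is the aryl group on C4. One member has a 3-fluorophenyl ring, with a single fluorine and four hydrogens; the other has a pentafluorophenyl ring, with fluorine on all five free ring carbons. The group is bonded directly to C4, an atom in neither broken bond, but both of its bonds within the ring change order. C4 is also the neighbour of N3, one end of N3-C7. In the ketene product the group is still on C4, now the imine carbon, and the other product is carbon monoxide.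

The energies at both levels rest on the geometries optimised at B3LYP-D3(BJ)/def2-SVP; both members' barriers are counted from the reactant at its lowest located minimum; gaps of 1.0 kcal/mol or less are left uncalled; electronic energy and the gas phase apply to every barrier here.

For the 3-fluorophenyl member the barrier at B3LYP-D3(BJ)/def2-SVP is 50.4 kcal/mol, for the pentafluorophenyl member it is 48.2 kcal/mol; the gap is 2.2 kcal/mol, and the lower barrier is the pentafluorophenyl member's.

At B3LYP-D3(BJ)/def2-TZVP the calculation gives 45.3 kcal/mol for the 3-fluorophenyl member and 43.1 kcal/mol for the pentafluorophenyl member; between the two lies a gap of 2.2 kcal/mol, the pentafluorophenyl member being the lower.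

Going from B3LYP-D3(BJ)/def2-SVP to B3LYP-D3(BJ)/def2-TZVP, the barrier of the 3-fluorophenyl member moves by -5.1 kcal/mol, that of the pentafluorophenyl member by -5.1 kcal/mol: taken as the pentafluorophenyl member's barrier less the 3-fluorophenyl member's, the gap is -2.2 kcal/mol before the change and after, the same to the tenth.

Over 218 counted pairs, made of 155 reactions of this class, 5.1 kcal/mol is the median size of a barrier's move and 0.3 kcal/mol that of a gap's; eight of ten gaps move by 0.5 kcal/mol or less; among the 152 pairs with a called gap at B3LYP-D3(BJ)/def2-SVP the order is the same at B3LYP-D3(BJ)/def2-TZVP for 139, the other way round for none and too close to call for 13; this pair is among those counted.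

Where a further pair of the class comes in, the gap at B3LYP-D3(BJ)/def2-SVP stands for the gap at B3LYP-D3(BJ)/def2-TZVP, give or take 0.5 kcal/mol in eight cases of ten; the barriers themselves move at least twice as far: 5.1 kcal/mol in the median against 0.3 kcal/mol; what is counted is what the change of level does to a pair's gap, not the error of either level.

This pair's own move of the gap, 0.0 kcal/mol, lies within the 0.5 kcal/mol that covers eight cases of ten; the pentafluorophenyl member has the lower barrier at B3LYP-D3(BJ)/def2-SVP and at B3LYP-D3(BJ)/def2-TZVP alike: the order holds.

How often such an estimate holds was counted on some computed cases of the class; for further cases it may hold less often.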